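In `C[Si](C)(C)O[C@H:5]1[CH2:1][CH2:9][C:6]1=O>>C[Si](C)(C)O[CH:5]=[CH2:1].O=[C:6]=[CH2:9]` a trimethylsilyloxy group sits on C5, and C5 stands right next to the ketone carbon C6. Besides that group, C5 carries one hydrogen and is drawn with a defined configuration. The reactant `C[Si](C)(C)O[C@H]1CCC1=O` is a cyclobutanone: four carbon atoms in a ring, one of them a ketone carbon. The products are `C=CO[Si](C)(C)C`, a silyl enol ether, and `C=C=O`, the parent ketene.

As drawn, from left to right, this step is a [2+2] cycloreversion of a cyclobutanone to a ketene and an alkene.

Walk round the ring of the reactant as drawn. C5 is bonded to C1 and to C6, and C9 is bonded to C1 and to C6. The ketone oxygen sits on C6 and the silyl ether oxygen sits on C5, so the two carbons that bear oxygen are neighbours in the ring. C1 and C9 are plain methylene carbons, each with two hydrogens and no other group. The silicon atom with its three methyl groups stands one atom away from the ring, beyond the ether oxygen, and its bonds stay as drawn in the step.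

The two bonds that break are C9-C1, between the two methylene carbons, and C5-C6, between the two carbons that bear oxygen. The other two ring bonds stay in place as connections: C9-C6 rises to a double bond, and C1-C5 rises to a double bond. The ring is then gone, and two separate molecules stand in its place.

Each molecule receives one carbon that bears oxygen and one methylene carbon. C6 keeps its oxygen and becomes the central carbon of the ketene, with C9 as its methylene end. C5 keeps its hydrogen and its trimethylsilyloxy group and becomes the oxygen-bearing carbon of the vinyl group, with C1 as the methylene end. In the enol ether C5 is a doubly bonded carbon, and the defined configuration drawn at C5 in the reactant is gone.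

At B3LYP-D3(BJ)/def2-SVP in the gas phase: electronic energies, counted from the minimum at the reactant end of the path; a bond's progress is the share made of its change in Wiberg bond order between the path's two ends. The step has a barrier of 52.3 kcal/mol and a reaction energy of +17.9 kcal/mol. The saddle point has C9-C1 at 2.43 Å (bond order 0.36) and C5-C6 at 1.73 Å (bond order 0.62). On the mean the two breaking bonds have come 49% of their way at the saddle point; the 32 steps of its class computed alike show a median of 52%, eight of ten between 49% and 56%: this step lies at the lower edge of that span. Of these steps the half with a reaction energy of +22.7 kcal/mol or under has its saddle points at a median of 51%, the other half at 52%: in this class the two halves do not part clearly; this step is of the less uphill half. Three classes computed alike, in the order of their median reaction energies, each with that median and with the median of how far the bonds have come at its saddle points: 1,461 steps of the kind a 1,3-dipolar cycloaddition of a nitrile oxide to an alkene: -34.6 kcal/mol, 26%; 43 steps of the kind a 4 pi electrocyclic ring closure of a pentadienyl cation: -19.5 kcal/mol, 29%; this step's own class, 32 steps: +22.7 kcal/mol, 52%. Of every 100 steps of this step's class 97 have the bond in C9-C1's place further along at the saddle point, 0 the one in C5-C6's place, and in 3 the two are level or no call can be made; in this step C9-C1 is the further along. At the more reliable ωB97M-V/def2-TZVP the median reaction energy for the 1,3-dipolar cycloaddition of a nitrile oxide to an alkene would be about -45 kcal/mol in place of -34.6 kcal/mol.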